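Notes to self on what "the barrier" means for one saddle point. Start with the drawn structures. The azide `[N-:9]=[N+:1]=[N:6]c1ccccc1Cl` hangs on a phenyl ring through N6, and that ring carries a chlorine on the carbon next to the point of attachment. N1 is the middle nitrogen with the formal plus, N9 the end nitrogen with the formal minus. The alkene `[CH2:7]=[CH:8]C(N)=O` has an unsubstituted methylene end, C7, and C8, which bears the primary amide group. In the step, N6-C7 forms and N9-C8 forms, so a ring closes, and C7-C8 and N1-N6 each drop to a single bond. The product is `NC(=O)[C@H]1CN(c2ccccc2Cl)N=N1`. The reacting atoms make a ring of five atoms at the transition state, and the amide carbonyl is given as s-cis to the reacting C7-C8 double bond.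

The forecaster reasoned that the amide pulls electron density out of the alkene, and it reasoned that this should help the azide add. It thought the s-cis arrangement would keep the carbonyl conjugated through the saddle point, which should take something off the climb. The forecaster judged the amide to be only a middling acceptor, and it thought the chlorinated ring would shield N6, so the climb was expected to stay ordinary for an azide with a singly activated alkene. For the reaction energy, the forecaster reasoned that two pi bonds would be traded for two sigma bonds in an unstressed ring. It expected the lost conjugation of alkene and azide to eat into that release.

Convention for the energies: barriers are counted from the separated molecules; unless something else is named they are given in electronic energy, in the gas phase, at ωB97M-V/def2-TZVP//B3LYP-D3(BJ)/def2-SVP. In that convention the saddle point shows a barrier of 14.0 kcal/mol in electronic energy above the separated molecules at ωB97M-V/def2-TZVP//B3LYP-D3(BJ)/def2-SVP in the gas phase. On the height of the climb, the blind forecast of 18.5 kcal/mol for the barrier in electronic energy above the separated molecules at ωB97M-V/def2-TZVP//B3LYP-D3(BJ)/def2-SVP in the gas phase lies 4.5 kcal/mol over the calculated value. The product side comes with a reaction energy in electronic energy between the separate, relaxed molecules of the two sides at ωB97M-V/def2-TZVP//B3LYP-D3(BJ)/def2-SVP in the gas phase that comes to -33.6 kcal/mol. The blind forecast of -24.0 kcal/mol for the reaction energy in electronic energy between the separate, relaxed molecules of the two sides at ωB97M-V/def2-TZVP//B3LYP-D3(BJ)/def2-SVP in the gas phase lies 9.6 kcal/mol over the calculated value.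

Now change the kind of energy, one rung at a time. With the vibrational ground level included, going from electronic energy to electronic energy with zero-point energy at B3LYP-D3(BJ)/def2-SVP in the gas phase raises the barrier, counted from the separated molecules, by 1.4 kcal/mol. Next rung: going from electronic energy to enthalpy at B3LYP-D3(BJ)/def2-SVP in the gas phase moves the barrier, counted from the separated molecules, by 0.7 kcal/mol, which counts as about the same. Then comes the step that matters for two partners: going from electronic energy to free energy (harmonic, 1 atm) at B3LYP-D3(BJ)/def2-SVP in the gas phase raises the barrier, counted from the separated molecules, by 14.6 kcal/mol. With the low modes handled differently, the same saddle point has a barrier of 29.5 kcal/mol in free energy (low modes after Grimme, 1 atm) above the separated molecules at ωB97M-V/def2-TZVP//B3LYP-D3(BJ)/def2-SVP in the gas phase. The standard state of a free energy for dissolved species is a fixed reference concentration of one mole per litre for each species, in place of a fixed reference pressure. Switching to it leaves a barrier of 26.8 kcal/mol in free energy (harmonic, 1 M) above the separated molecules at ωB97M-V/def2-TZVP//B3LYP-D3(BJ)/def2-SVP in the gas phase.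

Last, the zero of the count. The two partners can form a complex on the way in, and from there the calculation has a barrier of 21.1 kcal/mol in electronic energy above the complex of the two partners at ωB97M-V/def2-TZVP//B3LYP-D3(BJ)/def2-SVP in the gas phase. In free energy the same zero yields a barrier of 23.3 kcal/mol in free energy (harmonic, 1 M) above the complex of the two partners at ωB97M-V/def2-TZVP//B3LYP-D3(BJ)/def2-SVP in the gas phase. As for the distance between the two zeros at the geometry level, counted from the complex of the two partners the barrier in electronic energy at B3LYP-D3(BJ)/def2-SVP in the gas phase is 8.8 kcal/mol higher than counted from the separated molecules. One caution: in a basis of this size each partner borrows the other's basis functions once the two are close, which lowers the complex and the transition state by a few kcal/mol against the separated molecules (basis-set superposition).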